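The reactant is `C#C[CH2:4][O+:8]=[C-:6]N`. Its methylene carbon C4 carries a propargyl-type neighbour, the ethynyl group, on one side and the oxygen O8 on the other. O8 is drawn with a formal positive charge and a double bond to C6, which is drawn with a formal negative charge and bears an amino group. C6 has only these two neighbours.

The product is `C#C[CH2:4][C:6](N)=[O:8]`. Here C4 sits on C6, and O8 is bonded to C6 alone, as the oxygen of an amide group. The ethynyl group and the amino group appear unchanged on both sides.

Which bonds have to change? O8-C4 breaks and C6-C4 forms. The methylene group is bonded to O8 in one picture and to the neighbouring C6 in the other, so the three reacting atoms C4, O8 and C6 form a three-membered ring at the saddle point.

How long are the two changing bonds there? For reference, the calculation gives an O8-C4 distance of 1.44 Å in the reactant as the data set optimised it and a C6-C4 distance of 1.55 Å in the product as the data set optimised it. At the saddle point it gives 1.89 Å for O8-C4 and 2.01 Å for C6-C4 at the transition state.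

How much bonding does C4 keep to each of its two partners? A word on the measures: the bond orders are of Wiberg's kind, in the IAO basis and the charges are IAO charges, at B3LYP-D3(BJ)/def2-SVP on the data set's geometries. The calculation finds an O8-C4 bond order of 0.41 at the transition state and a C6-C4 bond order of 0.41. As shares of each bond's own change: O8-C4 has made 60% of its change in bond order, and C6-C4 has made 43% of its change in bond order.

What of the bond between C6 and O8, drawn double on both sides? The calculation gives a C6-O8 bond order of 1.41.

Does the saddle point look like the reactant or like the product? By the calculated bond orders, on average the two forming and breaking bonds stand at 52% of their change in bond order at the transition state, and the saddle point is central.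

Where does the charge sit while C4 is held between two atoms? On oxygen the calculation gives -0.32 e on O8 in the reactant as the data set optimised it and -0.44 e on O8 at the transition state. On the carbon that receives the methylene group it gives -0.04 e on C6 in the reactant as the data set optimised it and 0.11 e on C6 at the transition state. For the methylene carbon itself the values are -0.05 e on C4 in the reactant as the data set optimised it and -0.10 e on C4 at the transition state.

How high is the barrier? For the energies, the level is B97-D3/def2-mSVP in the gas phase and the energies are given in enthalpy, unless something else is named; a barrier is counted from the reactant as the data set optimised it. The energies at B97-D3/def2-mSVP are those of the data set of Grambow, Pattanaik and Green; the set checked that the motion of the imaginary mode fits the bonds that change and reports no path followed down from the saddle point; bond orders, charges and any energy named at B3LYP-D3(BJ)/def2-SVP are ours, on the data set's geometries. The data set lists this step in the opposite direction: the side told here as the reactant is the one that it lists as the product, and the barrier told here is counted from the data set's own energies of the saddle point and of that side. The calculation gives a barrier in enthalpy at B97-D3/def2-mSVP in the gas phase (above the reactant as the data set optimised it) that comes to 42.1 kcal/mol.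

How do the two sides compare? The calculation gives a -56.4 kcal/mol reaction energy in enthalpy at B97-D3/def2-mSVP in the gas phase (between the two sides as the data set optimised them).

And the way back, from the amide to the reactant? For that the calculation gives a reverse barrier in enthalpy at B97-D3/def2-mSVP in the gas phase (above the product as the data set optimised it) that comes to 98.4 kcal/mol.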